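At the reactant end of the path, before any bond has started to change, the two partners are the molecules on the left side of the reaction. The reaction as drawn is `COC[CH:6]=[CH2:10].Fc1cc(F)cc([C:5](=[O:1])[O:9][OH:8])c1>>COC[C@H:6]1[CH2:10][O:8]1.Fc1cc(F)cc([C:5]([OH:1])=[O:9])c1`. As drawn, from left to right, this step is an epoxidation of an alkene by a peracid (the Prilezhaev reaction).

The alkene partner is `[CH2:10]=[CH:6]COC`. Its double bond, C10-C6, joins a terminal methylene end, C10, to C6. C10 bears two hydrogens and no other group. C6 bears one hydrogen and a methoxymethyl group: a methylene carbon, then the ether oxygen, then a methyl group. The ether oxygen therefore stands one carbon away from C6 and is not itself a reacting atom.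

The oxidant is `[O:1]=[C:5]([O:9][OH:8])c1cc(F)cc(F)c1`. Its reacting atoms form a chain of five: O1 is doubly bonded to C5, C5 is singly bonded to O9, O9 is bonded to O8, and O8 carries H8. C5 also sits on a benzene ring that bears two fluorine atoms, each meta to the ring carbon holding C5.

Reading the drawing from left to right, O8 is the atom that passes from the oxidant to the alkene, and four of the changing bonds meet at it. C10-O8 and C6-O8 form, so a three-membered ring of C6, C10 and O8 closes. C10-C6 drops to a single bond. O8-O9 breaks, which separates O8 from the acid, and O8-H8 breaks as well. H8 ends on O1, where H8-O1 forms. Around C5, O9-C5 rises to a double bond and C5-O1 drops to a single bond, so the two oxygens on C5 exchange their roles: O9 becomes the carbonyl oxygen and O1 the hydroxyl oxygen. In all, three bonds form and two break in the same step, while three others change their order.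

The products are the epoxide `COC[C@H:6]1[CH2:10][O:8]1` and the carboxylic acid `O=C(O)c1cc(F)cc(F)c1`. In the epoxide, C6 keeps its hydrogen and its methoxymethyl group and is drawn with one configuration, and C10 has become a ring methylene. In the acid, the benzene ring and its two fluorine atoms are as they were in the oxidant.

A bond's progress is the share made of its change in Wiberg bond order from end to end of the path; the energies, electronic, in the gas phase, at B3LYP-D3(BJ)/def2-SVP, count from the complex of the two partners. The step has a barrier of 20.8 kcal/mol and a reaction energy of -54.6 kcal/mol. At the saddle point C10-O8 measures 2.05 Å (bond order 0.33), C6-O8 measures 2.12 Å (bond order 0.28), H8-O1 measures 1.70 Å (bond order 0.13), O8-H8 measures 1.01 Å (bond order 0.73) and O8-O9 measures 1.84 Å (bond order 0.51). The 120 steps of its class, computed alike, have a median of 28% for how far the several forming and breaking bonds have come at the saddle point, and eight of ten lie between 23% and 32%; here it is 27% on the mean: this step lies inside that span. Of these steps the half with a reaction energy of -52.6 kcal/mol or under has its saddle points at a median of 27%, the other half at 29%: in this class the bonds have come less far at the saddle points of the more downhill steps; this step is of the more downhill half. Beside two other classes computed alike, from the most downhill on, each with its median reaction energy and the median of how far the bonds have come at its saddle points: this step's class, 120 steps: -52.6 kcal/mol, 28%; a loss of carbon dioxide from a beta-lactone ([2+2] cycloreversion to an alkene), 142 steps: -14.7 kcal/mol, 59%; a [1,7]-sigmatropic hydrogen shift, 67 steps: -3.7 kcal/mol, 49%. Eight of ten or more of the steps of this step's class keep within 5 points of its median; allow for as much on a next step of the class; less far the more downhill that next step is.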